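The reaction is `C[O-:4].C[CH2:8][F:9]>>C[O:4][CH2:8]C.[F-:9]`. As drawn, O4 is an oxygen with a formal negative charge and one methyl group. C8 is a saturated carbon that bears two hydrogens, one methyl group and the fluorine F9. For the names used below, partner A is `C[O-:4]`, which bears O4, and partner B is `C[CH2:8][F:9]`, which bears C8 and F9.

Which bonds have to change? O4-C8 forms and C8-F9 breaks. The negative charge that is drawn on O4 at the start is drawn on F9 at the end, now a free anion.

What would one expect from these structures alone? The forecaster pictured an attack of O4 on C8 from the side opposite F9, with the fluorine expected to leave in the same step. The forecaster judged fluoride to be a poor leaving group, and it reasoned that its bond to carbon should have to stretch a good way before the fluorine could take up the charge. The new bond to oxygen was expected to stay long at that point. The forecaster concluded that the breaking bond would be further along than the forming one. The forecaster thought a methoxide without any damping should be a reactive nucleophile, and it reasoned that the single methyl group on C8 would do little to block the approach. For the barrier the forecaster weighed the strong nucleophile against the poor leaving group and expected a value in the middle range.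

Where do the two bonds stand at the saddle point? The optimised structure has O4-C8 at 2.12 Å and C8-F9 at 1.81 Å at the transition state. For reference, the path starts with C8-F9 measuring 1.42 Å at the reactant end of the path and ends with O4-C8 measuring 1.42 Å at the product end of the path. On the forming bond, the blind forecast of 2.05 Å for O4-C8 at the transition state is 0.07 Å shorter than the calculated value and counts as a hit. The forecast of 1.85 Å for C8-F9 is 0.04 Å longer than the calculated value and counts as a hit.

How far has each bond come? Here bond orders are Wiberg bond orders in the IAO basis and charges are IAO charges, at B3LYP-D3(BJ)/ma-def2-SVP (with p functions on hydrogen). In these terms O4-C8 has made 35% of its change in bond order at the transition state, and C8-F9 has made 48% of its change in bond order. As to which of the two is further, the blind forecast that C8-F9 would be further along than O4-C8 at the transition state has the numbers leaning in its favour: they put C8-F9 ahead, though not by enough on every measure for a firm call. Between the two ends of the path, the transition state is central.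

Where has the charge gone by then? The oxygen begins as O4 with a charge of -1.01 e at the reactant end of the path and becomes O4 with a charge of -0.80 e at the transition state. The fluorine goes from F9 with a charge of -0.39 e at the reactant end of the path to F9 with a charge of -0.68 e at the transition state.

How high is the climb? A word on conventions: energies are given in electronic energy at ωB97M-V/def2-TZVP//B3LYP-D3(BJ)/ma-def2-SVP (with p functions on hydrogen) in a conductor-like polarizable continuum model of acetonitrile, unless something else is named, and a barrier is counted from the separated molecules; the geometries were optimised in that medium too. The calculation finds a barrier in electronic energy above the separated molecules at ωB97M-V/def2-TZVP//B3LYP-D3(BJ)/ma-def2-SVP (with p functions on hydrogen) in a conductor-like polarizable continuum model of acetonitrile that comes to 14.9 kcal/mol. Regarding that height, the blind forecast of 22.0 kcal/mol for the barrier in electronic energy above the separated molecules at ωB97M-V/def2-TZVP//B3LYP-D3(BJ)/ma-def2-SVP (with p functions on hydrogen) in a conductor-like polarizable continuum model of acetonitrile lies 7.1 kcal/mol over the calculated value.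

Where does the step end? The products lie at a reaction energy in electronic energy between the separate, relaxed molecules of the two sides at ωB97M-V/def2-TZVP//B3LYP-D3(BJ)/ma-def2-SVP (with p functions on hydrogen) in a conductor-like polarizable continuum model of acetonitrile that comes to -25.3 kcal/mol.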